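`[H]/[N:1]=[C:6](/C[CH2:9][CH:5]=O)OC`

The ring of atoms in which the bonds change holds four atoms at the saddle point, N1, C6, C9 and C5, in the reaction `[H]/[N:1]=[C:6](/C[CH2:9][CH:5]=O)OC>>CO[C:6]1([NH:1][CH:5]=O)C[CH2:9]1`. The bonds that change in this step: a carbon-carbon bond forms, a carbon-nitrogen bond forms, a carbon-carbon bond breaks and a carbon-nitrogen double bond becomes a single bond; the members of its class, steps that start from one molecule, drawn from a public data set and recomputed here, share this pattern. The sorting looks at the changing bonds and at which of them share an atom, at nothing beyond in the molecule; the members hold up to 10 non-hydrogen atoms. The reactant is an open chain of four carbon atoms with a functional group at each end. C5 is an aldehyde carbon, doubly bonded to oxygen and bearing one hydrogen. C6 is the imidate carbon at the other end: it carries a methoxy group and is doubly bonded to N1, which bears one hydrogen. Two methylene carbons link these ends: C9 is bonded to C5, and an unlabelled methylene carbon is bonded to C6. In this step C9-C5 breaks and C6-N1 drops to a single bond. The new bond C9-C6 closes a three-membered carbon ring made of C6, C9 and the unlabelled methylene carbon. C6 is now a ring carbon bearing the methoxy group and N1. The new bond C5-N1 gives a formamide group, in which the carbonyl carbon C5 stands on N1. One level throughout, B3LYP-D3(BJ)/def2-SVP, gas phase, geometries and harmonic frequencies included; in this class one molecule passes through the saddle point; each barrier is taken from the minimum at the reactant end of the path. No vibration is ever at rest; what all of them keep at absolute zero is the zero-point energy, and its change enters the barrier. This step's barrier is 66.4 kcal/mol in electronic energy and 64.6 kcal/mol with zero-point energy: a correction of -1.8 kcal/mol. 99 steps of the class are counted: their median correction is -2.4 kcal/mol, and four of five run from -3.3 kcal/mol to -1.5 kcal/mol; this step's correction lies inside that range. The rule to carry over: electronic barrier less 2.4 kcal/mol gives the barrier with zero-point energy, within 0.9 kcal/mol for at least four in five counted steps. For this step the median correction gives 64.0 kcal/mol, the computed barrier 64.6 kcal/mol: a gap of 0.6 kcal/mol, inside the margin.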